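The methylseleno member is `CC(=O)/[CH:9]=[N+:1](/C)[O-:4].C[Se][CH:5]=[CH2:7]>>C[Se][C@H:5]1[C@@H:9](C(C)=O)[N:1](C)[O:4][CH2:7]1`, and the cyanomethyl member is `CC(=O)/[CH:9]=[N+:1](/C)[O-:4].N#CC[CH:5]=[CH2:7]>>CC(=O)[C@@H:9]1[N:1](C)[O:4][CH2:7][C@@H:5]1CC#N`. One class holds both reactions shown: taken from left to right as drawn, either one is a 1,3-dipolar cycloaddition of a nitrone to an alkene.

The single change between the two structures is the group on C5: a methylseleno group in the methylseleno member, a cyanomethyl group in the cyanomethyl member. The left-hand side of each reaction holds two separate molecules, the same nitrone and an alkene. In the nitrone, C9 is double-bonded to N1, which bears a formal positive charge, and O4 on N1 bears a formal negative charge. In the alkene, C5 is double-bonded to the methylene end C7. The right-hand side of each reaction holds one molecule, a five-membered ring of C9, N1, O4, C7 and C5, with the formal charges gone. Two bonds are new in both members: C9-C5 forms and O4-C7 forms. C9-N1 drops to a single bond, and C5-C7 drops to a single bond. On both sides of the methylseleno member, the selenium atom is bonded directly to C5, an atom whose bonds change. On both sides of the cyanomethyl member, a methylene carbon is bonded to C5, and the cyano group stands on that methylene carbon, one atom away from C5.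

Both reaction energies are defined alike: the difference between the separate, relaxed molecules of the two sides, with the left-hand side subtracted; what is compared throughout is the electronic reaction energy at B3LYP-D3(BJ)/def2-SVP; structures are not part of the comparison: reactants and products are the gas-phase ones in both media; lower means more negative or less positive, and a lower member is named only where the two differ by more than 1.0 kcal/mol. In the gas phase, -25.3 kcal/mol is computed as the reaction energy of the methylseleno member, -26.2 kcal/mol as that of the cyanomethyl member, 0.9 kcal/mol from each other: no lower member is named. In a conductor-like polarizable continuum model of acetonitrile the methylseleno member shows a reaction energy of -21.9 kcal/mol, the cyanomethyl member one of -23.4 kcal/mol; the difference comes to 1.5 kcal/mol, and the lower value belongs to the cyanomethyl member. Run the cyanomethyl member's reaction forwards and the methylseleno member's backwards, on paper: the energy of that exchange is the cyanomethyl member's reaction energy less the methylseleno member's. Putting the conductor-like model of acetonitrile in place of the gas phase shifts the methylseleno member's reaction energy by +3.4 kcal/mol and the cyanomethyl member's by +2.8 kcal/mol; the difference was -0.9 kcal/mol and becomes -1.5 kcal/mol: a change of 0.6 kcal/mol. Within the class (286 counted pairs from 353 reactions), the median shift of a reaction energy is 3.9 kcal/mol in size, the median change of a difference 0.7 kcal/mol; eight in ten differences change by 1.4 kcal/mol or less; of 195 pairs with a lower member in the gas phase, that member is still the lower in the conductor-like model of acetonitrile in 161, the other one in none, and the call is too close in 34; this pair is one of the pairs counted for the class. Given a further pair from this class, the difference in the gas phase is kept as the estimate in the conductor-like model of acetonitrile, with 1.4 kcal/mol either way covering eight cases out of ten; in 161 of the 195 ranked pairs the lower member stays the same; single reaction energies are shifted at least twice as much, 3.9 kcal/mol against 0.7 kcal/mol in the median; the accuracy of the continuum model is not what these counts test. In this pair the difference changes by 0.6 kcal/mol, within the rule's 1.4 kcal/mol; no ranking can be given in the gas phase; in the conductor-like model of acetonitrile the cyanomethyl member is the lower.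

How often such an estimate holds was counted on some computed cases of the class; for further cases it may hold less often.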